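In `Clc1ccc([N:9]=[N+:2]=[N-:6])cc1.C1[CH:4]=[CH:5]1>>Clc1ccc([N:9]2[N:2]=[N:6][C@H:5]3C[C@@H:4]23)cc1` the bonds to be made are N9-C4 and N6-C5, and the bonds that drop to single bonds are N9-N2 and C4-C5. As drawn, from left to right, this step is a 1,3-dipolar cycloaddition of an azide to an alkene. The first molecule is a benzene ring with two substituents opposite one another, a chlorine atom and an azide group, and four hydrogens on the remaining ring carbons. In the azide group, N9 is the nitrogen attached to the benzene ring, N2 is the central nitrogen with a formal positive charge, and N6 is the terminal nitrogen with a formal negative charge. N6 bears no other substituent. The second molecule is cyclopropene, a ring of three carbons. Its double bond joins C4 and C5, each of which carries one hydrogen, and the third ring atom is a methylene carbon bonded to both of them. The alkene has no substituent beyond its own ring, and as drawn only the labels tell C4 from C5. The aryl-bearing nitrogen N9 meets C4, and the terminal nitrogen N6 meets C5. New in the product is a five-membered ring of N9, N2, N6, C5 and C4, and no nitrogen in it has a formal charge. This ring shares the carbon-carbon edge between C4 and C5 with the three-membered ring, which remains in place with its methylene carbon. N9 now bears the aryl group, N2 and C4. The geometries come from B3LYP-D3(BJ)/def2-SVP; the barriers, electronic energies in the gas phase, count from the separated molecules. From B3LYP-D3(BJ)/def2-SVP to B3LYP-D3(BJ)/def2-TZVP this step's barrier goes from 8.8 kcal/mol to 11.6 kcal/mol: by +2.8 kcal/mol. Eight of ten of the 443 steps of its class computed alike show a move between +3.4 kcal/mol and +5.3 kcal/mol, with a median of +4.2 kcal/mol: this step lies under the lower end of that span. Add the class's median to a barrier at B3LYP-D3(BJ)/def2-SVP: in eight of ten or more of these steps the sum lay within 1.1 kcal/mol of the barrier at B3LYP-D3(BJ)/def2-TZVP; on a next step of the class allow for as much. Held against this step: the sum, 13.0 kcal/mol, lies 1.4 kcal/mol from the barrier at B3LYP-D3(BJ)/def2-TZVP, 11.6 kcal/mol: outside the allowance.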